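Question: for the step `CC(C)(C)O/[CH:6]=[CH:9]\[CH2:7][N:5]=[N+:8]=[N-:1]>>CC(C)(C)O[C@H:6]([CH:9]=[CH2:7])[N:1]=[N+:8]=[N-:5]`, which bonds change, how far has each come at the transition state, and how high is the barrier?

N1-C6 has to form and N5-C7 has to break. The step drawn here, read from left to right, is a [3,3]-sigmatropic shift of an allylic azide (Winstein rearrangement). The tert-butoxy group sits on C6, so the terminal nitrogen N1 has to reach the carbon that bears the oxygen, while N5 parts from the methylene carbon C7. C9-C6 drops to a single bond and C7-C9 rises to a double bond. The central nitrogen N8 stays bonded to N1 and to N5 on both sides of the arrow.

Three things are open. Do the two bonds change in a single stage? Does one of them move ahead of the other? Where between reactant and product does the saddle point lie?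

The optimised saddle point has lengths of 2.26 Å for N1-C6 and 2.28 Å for N5-C7 at the transition state. The two ends of the path give the scale: an N5-C7 distance of 1.49 Å at the reactant end of the path and an N1-C6 distance of 1.50 Å at the product end of the path.

How far has each bond come in electronic terms? The charges are IAO charges and the bond orders are of Wiberg's kind, in the IAO basis, at B3LYP-D3(BJ)/def2-SVP. The saddle point has a bond order of 0.27 for N5-C7 at the transition state and a bond order of 0.25 for N1-C6. N5-C7 has made 71% of its change in bond order, whereas N1-C6 has made 27% of its change in bond order. As for the sequence, along the path N5-C7 changes before N1-C6. The step has a synchronicity of 0.55 at the transition state, and the two forming and breaking bonds have made 49% of their change in bond order on average at the transition state. The transition state is central, and the path has a single stage.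

What of the bonds that carry the rearrangement along the chain and through the azide unit? The carbon chain shows a bond order of 1.56 for C7-C9 at the transition state and a bond order of 1.33 for C9-C6. The azide unit shows a bond order of 1.89 for N8-N1 and a bond order of 1.94 for N5-N8.

Does charge gather on the two atoms of the new bond? The nitrogen end shows a charge of -0.22 e on N1 at the reactant end of the path and a charge of -0.38 e on N1 at the transition state. The carbon end shows a charge of 0.07 e on C6 at the reactant end of the path and a charge of 0.18 e on C6 at the transition state.

How high is the climb, and where does the step end? For the energies, unless the sentence names something else, read every energy as enthalpy at ωB97M-V/def2-TZVP on geometries from B3LYP-D3(BJ)/def2-SVP in the gas phase and every barrier as measured from the reactant at its lowest located minimum. The calculation gives a 23.2 kcal/mol barrier in enthalpy above the reactant at its lowest located minimum at ωB97M-V/def2-TZVP//B3LYP-D3(BJ)/def2-SVP in the gas phase. What does a continuum medium do to the climb? At B3LYP-D3(BJ)/def2-SVP, in electronic energy, the SMD (solvation model based on density) continuum model of acetonitrile in place of the gas phase lowers the barrier, counted from the reactant at its lowest located minimum, by 3.9 kcal/mol. Back in the gas phase, the step ends with a reaction energy that comes to -0.1 kcal/mol in enthalpy between the reactant and the product, each at its lowest located minimum at ωB97M-V/def2-TZVP//B3LYP-D3(BJ)/def2-SVP in the gas phase.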